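`c1ccccc1-c1nc2c(N)cc(NC(=O)OC)cc2[n:1]c1.[CH3:7][Br:5]`

The bonds at stake are N1-C7 and C7-Br5, in `c1ccccc1-c1nc2c(N)cc(NC(=O)OC)cc2[n:1]c1.[CH3:7][Br:5]>>c1cc(-c2c[n+:1]([CH3:7])c3c(n2)c(N)cc(c3)NC(=O)OC)ccc1.[Br-:5]`. N1-C7 forms and C7-Br5 breaks. The change drawn is a displacement of halide from an alkyl halide by a pyridine-type ring nitrogen. In the product N1 carries C7 and a formal positive charge, and Br5 stands alone as an anion.

Before any single number is believed, a sceptic has to ask what it is. How high is the saddle point? In which kind of energy? Above what? In what follows, the measure is gas-phase electronic energy, from the isolated molecules, save where noted. The energies and geometries were obtained with OrbMol v2, which is a neural network potential. On that footing the step faces a barrier that comes to 28.3 kcal/mol in electronic energy above the separated molecules. The barrier rests on one starting conformer.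

Electronic energy is one kind of energy among several. What does the same saddle point cost in free energy? The free energy here treats low modes after Grimme: each vibration's entropy lies between that of a harmonic oscillator and that of a free rotor, and the softer the vibration, the closer to the rotor, while zero-point energy and enthalpy stay harmonic. For this step the calculation arrives at a barrier that comes to 40.5 kcal/mol in free energy (Grimme's treatment of low modes, 298 K, 1 atm) above the separate molecules. In free energy, the barrier counted from the separated molecules stands 12.2 kcal/mol above its value in electronic energy.

One question remains open: from where is a barrier between two partners counted? The substrate and the bromomethane offer two zeros, the molecules apart and the two partners as one minimum. Counted the second way, the step shows a barrier that comes to 30.7 kcal/mol in electronic energy above the partners' complex. From the complex of the two partners the electronic barrier is 2.4 kcal/mol higher than from the isolated molecules. The same question put to the free energy brings out a barrier that comes to 33.4 kcal/mol in free energy above the complex of both partners. The potential approximates ωB97M-V in def2-TZVPD.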